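Reading `C[Si](C)(C)C[C:6]1=[CH:8][CH2:1][N:5]=[N:7][C@H:2]1C>>C[Si](C)(C)C/[C:6](=[CH:2]/C)[CH:8]=[CH2:1].[N:7]#[N:5]` for groups: C6 carries a trimethylsilylmethyl group, C2 carries a methyl group and one hydrogen, C8 carries one hydrogen and C1 two.

As drawn, from left to right, this step is a retro-Diels-Alder loss of dinitrogen from a 3,6-dihydropyridazine to a diene.

Note to self on the reactant, `C[C@@H:2]1[N:7]=[N:5][CH2:1][CH:8]=[C:6]1C[Si](C)(C)C`: walk the ring as C6, C8, C1, N5, N7, C2 and back to C6, six atoms, four carbons and two nitrogens. Two double bonds sit in that ring, one between C6 and C8 and one between N5 and N7. C1 and C2 are the saturated ring carbons, each bonded to one nitrogen: C1 to N5, C2 to N7. C2 is the only stereocentre in the molecule. The silicon stands one methylene away from C6, with three methyl groups on it; neither that methylene nor the silicon is among the labelled atoms. The two carbons holding the nitrogens differ as drawn: C2 has the methyl group and sits next to C6, the carbon with the silicon-bearing substituent, while C1 is a plain ring methylene next to C8.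

Now the bond changes. Two bonds break, C2-N7 and C1-N5, and with them the ring opens. N5-N7 rises to a triple bond, and the nitrogen pair departs as dinitrogen, `N#N`. C2-C6 rises to a double bond, C8-C1 rises to a double bond, and C6-C8 drops to a single bond. The four ring carbons end up as the diene `[CH2:1]=[CH:8]/[C:6](=[CH:2]\C)C[Si](C)(C)C`, with a terminal methylene at C1, and at C2 a methyl group and one hydrogen, the methyl drawn trans to the trimethylsilylmethyl group on C6.

Geometries from B3LYP-D3(BJ)/def2-SVP; on them electronic energies in the gas phase, barriers from the reactant at its lowest located minimum.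

This step's barrier is 13.9 kcal/mol at B3LYP/def2-SVP and 13.0 kcal/mol at B3LYP-D3(BJ)/def2-SVP: it moves by -0.9 kcal/mol.

Its class, 326 steps computed alike, has a median of -0.2 kcal/mol for that change, with eight of ten from -0.8 kcal/mol to +0.4 kcal/mol: this step lies under the lower end of that span.

The class's median move, -0.2 kcal/mol, is small: what counts on a next step of this class computed alike is the allowance: the barrier at B3LYP/def2-SVP with the median added came within 0.6 kcal/mol of the barrier at B3LYP-D3(BJ)/def2-SVP in eight of ten or more of these steps.

For this step the sum is 13.7 kcal/mol and the barrier at B3LYP-D3(BJ)/def2-SVP 13.0 kcal/mol: 0.7 kcal/mol apart, outside the allowance.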